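`Br[c:9]1[cH:7][cH:8]o[cH:4]1.CO/[CH:3]=[CH:5]/C#N>>CO[C@H:3]1[C@H:8]2O[C@H:4]([C:9](Br)=[CH:7]2)[C@@H:5]1C#N`

`CO[c:9]1[cH:7][cH:8]o[cH:4]1.CO/[CH:3]=[CH:5]/C#N>>CO[C:9]1=[CH:7][C@@H:8]2O[C@H:4]1[C@H:5](C#N)[C@H:3]2OC`

Each of the two reactions drawn here, read from left to right, is a Diels-Alder reaction.

Both reactions use the same alkene and the same furan skeleton. The alkene carbons are C3 and C5: C3 carries a methoxy group, C5 a cyano group, and the two groups lie trans across the double bond as drawn. The furan is a five-membered ring of one oxygen and the four carbons C4, C9, C7 and C8. C4 and C8 are the two ring carbons bonded to the oxygen, and they are the ends of the diene. In both members two bonds form, C8-C3 and C4-C5, and no bond breaks. C3-C5 drops to a single bond, C8-C7 and C9-C4 drop to single bonds, and C7-C9 rises to a double bond.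

The one change is the group on C9: the bromo member has a bromine atom there, the methoxy member a methoxy group. C9 gains no new bond itself; it sits next to C4, which does. Each product has a six-membered carbon ring of C3, C5, C4, C9, C7 and C8, with the oxygen bridging C4 and C8. The group on C9 ends up on the ring double bond.

A barrier means, for both members, the height above the separated molecules; the energies at both levels rest on the geometries optimised at B3LYP-D3(BJ)/def2-SVP; no lower barrier is named where the two lie within 1.0 kcal/mol; every barrier below is an electronic energy in the gas phase. The members are compared by their endo transition states, and the exo ones are left out.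

At B3LYP-D3(BJ)/def2-SVP, the bromo member has a barrier of 24.7 kcal/mol and the methoxy member one of 20.1 kcal/mol: the methoxy member has the lower one, by 4.6 kcal/mol.

The bromo member comes to a barrier of 28.7 kcal/mol at B3LYP-D3(BJ)/def2-TZVP, the methoxy member to one of 24.4 kcal/mol; the gap is 4.3 kcal/mol, and the lower barrier is the methoxy member's.

Set against B3LYP-D3(BJ)/def2-SVP, B3LYP-D3(BJ)/def2-TZVP moves the bromo member's barrier by +4.0 kcal/mol and the methoxy member's by +4.3 kcal/mol; the methoxy member's barrier less the bromo member's makes a gap of -4.6 kcal/mol before the change and of -4.3 kcal/mol after, a move of 0.3 kcal/mol.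

Across 3,505 counted pairs of 3,749 reactions in this class, the sizes of the moves have these medians: 4.1 kcal/mol for a barrier, 0.3 kcal/mol for a gap; for eight of ten gaps the move is 0.7 kcal/mol or less; counted over the 2,051 pairs whose gap is called at B3LYP-D3(BJ)/def2-SVP: the same order at B3LYP-D3(BJ)/def2-TZVP in 1,809, the other order in 2, too close to call in 240; this pair is among those counted.

Where a further pair of the class comes in, carry the gap over from B3LYP-D3(BJ)/def2-SVP to B3LYP-D3(BJ)/def2-TZVP unchanged and allow 0.7 kcal/mol, which covers eight cases of ten; a barrier by itself moves by 4.1 kcal/mol in the median, at least twice as far as a gap (0.3 kcal/mol); what is counted is how the change of level carries through a pair, not the error of either level.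

This pair's gap moves by 0.3 kcal/mol, within the 0.7 kcal/mol that eight of ten keep; the pair's order holds: the methoxy member has the lower barrier at B3LYP-D3(BJ)/def2-SVP and at B3LYP-D3(BJ)/def2-TZVP.

How often such an estimate holds was counted on some computed cases of the class; for further cases it may hold less often.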